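Problem. For the ring opening `O[C@H]1C/[C:9](=[N:3]/[H])[CH2:7]C1>>O[C@@H](C[C:9]#[N:3])C[CH3:7]`, how high is the barrier and what is the reaction energy? The convention for the answer is this: barriers are counted from the reactant as the data set optimised it; unless something else is named they are given in electronic energy, in the gas phase, at ωB97X-D3/def2-TZVP. The data set of Grambow, Pattanaik and Green reports no path followed down from this saddle point; it checked that the motion of the imaginary mode fits the bonds that change; the energies at ωB97X-D3/def2-TZVP are the set's, and the bond orders, the charges and any energy named at B3LYP-D3(BJ)/def2-SVP are ours, on the set's geometries. The data set lists this step in the opposite direction: the side told here as the reactant is the one that it lists as the product, and the barrier told here is counted from the data set's own energies of the saddle point and of that side.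

Solution. Begin with the drawn structures. The reactant `[H]/[N:3]=[C:9]1\[CH2:7]C[C@@H](O)C1` is a five-membered carbon ring that carries a hydroxyl group on one ring carbon and an exocyclic imine on another. C9 is the imine carbon, N3 its nitrogen, H3 the hydrogen on that nitrogen, and C7 is one of the two ring methylene carbons bonded to C9. The product `[CH3:7]C[C@@H](O)C[C:9]#[N:3]` is an open chain with a cyano group at one terminus and a methyl group at the other. Setting the two pictures side by side gives the bookkeeping. C7-C9 breaks, which opens the ring. N3-H3 breaks. C7-H3 forms, which turns the methylene carbon into the methyl terminus. Between C9 and N3 the drawn double bond of the imine stands as a triple bond in the product. The stereocentre that bears the hydroxyl group takes no part in any of these changes.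

What kind of transition state is this? The reacting atoms N3, C9, C7 and H3 form a ring of four atoms.

Before any number, the question is what the structures suggest. The forecaster reasoned that a hydrogen shift within so small a ring suffers from poor orbital overlap. It reasoned that the growing triple bond pushes the carbon-nitrogen unit toward linearity, which should cost the four-membered array further energy. The forecaster thought that opening the carbocycle helps somewhat, and it thought that the hydroxyl group sits too remote to matter. The barrier was therefore expected to lie above that of ordinary pericyclic fragmentations. For the geometry, the forecaster argued that C9 must become like the carbon of a cyano group before C7 receives the hydrogen, so the carbon-carbon bond should be greatly stretched. The bond from nitrogen to hydrogen was expected to be stretched but not severed.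

Now the geometry. The reactant has C7-C9 measuring 1.52 Å in the reactant as the data set optimised it and N3-H3 measuring 1.02 Å. The saddle point shows lengths of 2.02 Å for C7-C9 and 1.35 Å for N3-H3 and 1.52 Å for C7-H3 at the transition state. On the ring bond: the forecast of 2.15 Å for C7-C9 came out 0.13 Å too long, which counts as a hit. On the bond from nitrogen to hydrogen: the forecast of 1.35 Å for N3-H3 came out exactly right, which counts as a hit. The vibrational analysis of the saddle point gives a single imaginary frequency of 2260i cm-1.

How far has each bond changed? For what follows, the charges are IAO charges and the bond orders are of Wiberg's kind, in the IAO basis, at B3LYP-D3(BJ)/def2-SVP on the data set's geometries. On the two breaking bonds: C7-C9 stands at 64% of its change in bond order at the transition state, and N3-H3 stands at 72% of its change in bond order. On the forming bond: C7-H3 stands at 20% of its change in bond order. Set against the ring bond, C7-C9 is further along than C7-H3 at the transition state; set against the bond to nitrogen, N3-H3 is further along than C7-H3 at the transition state. For the carbon-nitrogen unit the calculation gives a bond order of 2.17 for C9-N3 at the transition state. Averaged over the bonds, the three forming and breaking bonds have made 52% of their change in bond order on average, and this is a central transition state.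

Where does the charge sit? In the reactant the calculation gives a charge of -0.29 e on C7 in the reactant as the data set optimised it and a charge of 0.23 e on H3. At the saddle point it gives a charge of -0.47 e on C7 at the transition state and a charge of 0.38 e on H3.

Now the energies. The calculation gives a barrier in electronic energy at ωB97X-D3/def2-TZVP in the gas phase (above the reactant as the data set optimised it) that comes to 96.7 kcal/mol. On the height: the blind forecast of 72.0 kcal/mol for the barrier in electronic energy at ωB97X-D3/def2-TZVP in the gas phase (above the reactant as the data set optimised it) came out 24.7 kcal/mol too low. For the balance between the two sides the calculation gives a reaction energy of -0.4 kcal/mol in electronic energy at ωB97X-D3/def2-TZVP in the gas phase (between the two sides as the data set optimised them). For the way back it gives a 97.0 kcal/mol reverse barrier in electronic energy at ωB97X-D3/def2-TZVP in the gas phase (above the product as the data set optimised it).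

In short: a barrier of 96.7 kcal/mol in electronic energy at ωB97X-D3/def2-TZVP in the gas phase (above the reactant as the data set optimised it); a reaction energy of -0.4 kcal/mol in electronic energy at ωB97X-D3/def2-TZVP in the gas phase (between the two sides as the data set optimised them).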